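How much of the new ring is already in place when this step reaches its transition state? The reaction as drawn is `CCC[C:2]#[N+:1][S-:6].C[C:4](C)=[N:5]CC#N>>CCC[C:2]1=[N:1][S:6][C:4](C)(C)[N:5]1CC#N`. As drawn, from left to right, this step is a 1,3-dipolar cycloaddition of a nitrile sulfide to an imine. Of the two reacting molecules, partner A is `CCC[C:2]#[N+:1][S-:6]`, which bears N1, C2 and S6, and partner B is `C[C:4](C)=[N:5]CC#N`, which bears C4 and N5.

Reading the drawing atom by atom, N1 stands between C2 and S6. C2 carries a propyl chain and is joined to N1 by a triple bond, while N1 bears a positive formal charge and S6 a negative one. In partner B, C4 carries two methyl groups, and N5 carries a methylene that leads on to the cyano group. Two bonds have to form, C2-N5 and S6-C4. The product is a five-membered ring, and the formal charges of partner A are gone from it. In the same step, N5-C4 drops to a single bond, and C2-N1 is drawn as a double bond in the product.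

That drawing leaves several questions open. How long are the two new contacts at the saddle point? How far has each of them travelled, and how evenly? Which partner gives electrons on the way there? And how high is the climb?

The optimised saddle point has 2.03 Å for C2-N5 and 2.73 Å for S6-C4 at the transition state. For scale, the end of the path has C2-N5 measuring 1.40 Å at the product end of the path and S6-C4 measuring 1.87 Å.

Distances are one measure of progress, and bond orders are another. In what comes next, the charges are IAO charges and the bond orders are of Wiberg's kind, in the IAO basis, at B3LYP-D3(BJ)/def2-SVP. The saddle point carries C2-N5 with a bond order of 0.35 at the transition state and S6-C4 with a bond order of 0.23. Expressed as progress along the path, C2-N5 has made 31% of its change in bond order, and S6-C4 has made 24% of its change in bond order. On average the two forming bonds stand at 28% of their change in bond order. The pair of forming bonds shows a synchronicity of 0.88 at the transition state. Of the two reacting multiple bonds in the drawing, the same structure has C2-N1 with a bond order of 2.19 at the transition state and N5-C4 with a bond order of 1.60.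

Where, then, does the structure lie between reactants and product? This is an early transition state.

The question of electron flow has two kinds of evidence, and each is best stated by itself. Among the frontier orbitals, the gap from the HOMO of partner B to the LUMO of partner A at B3LYP-D3(BJ)/def2-SVP, 7.0 eV, is larger than the gap from the HOMO of partner A to the LUMO of partner B at B3LYP-D3(BJ)/def2-SVP, 5.1 eV. Counting charge directly, partner A has taken up 0.06 e of charge at the transition state, and partner B has given up 0.06 e of charge at the transition state.

What remains is the energy of the step, both the climb and the place where the path ends. For these, here the level is ωB97M-V/def2-TZVP//B3LYP-D3(BJ)/def2-SVP in the gas phase, energies are told in electronic energy with zero-point energy and a barrier is measured from the separated molecules, save where something else is named. The calculation arrives at a barrier of 5.4 kcal/mol in electronic energy with zero-point energy above the separated molecules at ωB97M-V/def2-TZVP//B3LYP-D3(BJ)/def2-SVP in the gas phase. The end of the step is described by a reaction energy that comes to -40.7 kcal/mol in electronic energy with zero-point energy between the separate, relaxed molecules of the two sides at ωB97M-V/def2-TZVP//B3LYP-D3(BJ)/def2-SVP in the gas phase.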